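In `C1CCC([C@H:6]2O[CH2:3][CH:9]=[CH:7]2)C1>>C1CCC([c:6]2o[cH:3][cH:9][cH:7]2)C1.[H][H]`, the bonds to be made and broken are these: H6-H3 forms, while H6-C6 and C3-H3 break. The ring of the reactant holds five atoms: C6, the oxygen, C3, C9 and C7. C6 carries the cyclopentyl group and the hydrogen H6. C3 carries two hydrogens, one of them H3. Both of these carbons are bonded to the oxygen, so the two departing hydrogens come from the two sides of that oxygen. Within the ring, C7-C9 drops to a single bond, while C6-C7 and C9-C3 rise to double bonds.

The step drawn here, read from left to right, is a loss of dihydrogen from a five-membered ring (a 1,4-elimination across the ring).

Where do the structures of the calculation come from? The saddle point and the minima on both sides were optimised at B3LYP-D3(BJ)/def2-SVP, and every other level here is a single point on those geometries. The level is B3LYP-D3(BJ)/def2-SVP in the gas phase and the energies are given in electronic energy, unless something else is named; a barrier is counted from the reactant at its lowest located minimum.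

Two questions stay open. How far does the barrier shift when the energies of these geometries are taken at another level? And how high is the barrier at each level?

The shifts settle the first question. The first change touches the basis set alone. In electronic energy in the gas phase, the change from B3LYP-D3(BJ)/def2-SVP to B3LYP-D3(BJ)/def2-TZVP//B3LYP-D3(BJ)/def2-SVP moves the barrier, counted from the reactant at its lowest located minimum, by 0.6 kcal/mol, which counts as about the same. The second change replaces both the functional and the basis set. In electronic energy in the gas phase, the change from B3LYP-D3(BJ)/def2-SVP to ωB97M-V/def2-TZVP//B3LYP-D3(BJ)/def2-SVP raises the barrier, counted from the reactant at its lowest located minimum, by 2.6 kcal/mol. The third change replaces the functional and keeps the basis set of the geometry's own level. In electronic energy in the gas phase, the change from B3LYP-D3(BJ)/def2-SVP to ωB97X-D/def2-SVP//B3LYP-D3(BJ)/def2-SVP raises the barrier, counted from the reactant at its lowest located minimum, by 3.2 kcal/mol.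

What are the barriers themselves? The geometry's own level gives the step a barrier in electronic energy above the reactant at its lowest located minimum at B3LYP-D3(BJ)/def2-SVP in the gas phase that comes to 51.2 kcal/mol. Taking the levels in the same sequence, the calculation next has a barrier in electronic energy above the reactant at its lowest located minimum at B3LYP-D3(BJ)/def2-TZVP//B3LYP-D3(BJ)/def2-SVP in the gas phase that comes to 51.8 kcal/mol. The second single point brings a barrier in electronic energy above the reactant at its lowest located minimum at ωB97M-V/def2-TZVP//B3LYP-D3(BJ)/def2-SVP in the gas phase that comes to 53.8 kcal/mol. The third yields a barrier in electronic energy above the reactant at its lowest located minimum at ωB97X-D/def2-SVP//B3LYP-D3(BJ)/def2-SVP in the gas phase that comes to 54.4 kcal/mol.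

One question remains, and it concerns the two ends of the step: what separates the reactant from the ring product and dihydrogen, each taken as a molecule of its own? The geometry's own level assigns the step a reaction energy of 12.4 kcal/mol in electronic energy between the separate, relaxed molecules of the two sides at B3LYP-D3(BJ)/def2-SVP in the gas phase. Next in the sequence stands a reaction energy of 11.2 kcal/mol in electronic energy between the separate, relaxed molecules of the two sides at B3LYP-D3(BJ)/def2-TZVP//B3LYP-D3(BJ)/def2-SVP in the gas phase. The second single point brings a reaction energy of 13.9 kcal/mol in electronic energy between the separate, relaxed molecules of the two sides at ωB97M-V/def2-TZVP//B3LYP-D3(BJ)/def2-SVP in the gas phase. The third yields a reaction energy of 15.3 kcal/mol in electronic energy between the separate, relaxed molecules of the two sides at ωB97X-D/def2-SVP//B3LYP-D3(BJ)/def2-SVP in the gas phase.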